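`C[B:6](C)[C@@H:2]1[CH:8]=[CH:9][C:3](c2ccc(Br)cc2)=[CH:7]1`

The dimethylboryl group sits on C2, a ring carbon that also carries one hydrogen. C2 has two ring neighbours: C8, which is doubly bonded to C9, and C7, which is doubly bonded to C3. C3 bears the bromophenyl group. The ring of the drawn molecule has five atoms, all carbon. The reaction as drawn is `C[B:6](C)[C@@H:2]1[CH:8]=[CH:9][C:3](c2ccc(Br)cc2)=[CH:7]1>>C[B:6](C)[C@H:8]1[CH:2]=[CH:7][C:3](c2ccc(Br)cc2)=[CH:9]1`.

What changes between the two sides? B6-C8 forms and B6-C2 breaks. C2-C7 rises to a double bond and C9-C3 rises to a double bond, while C8-C9 drops to a single bond and C3-C7 drops to a single bond. As drawn, from left to right, this step is a [1,5]-sigmatropic shift of a boryl group around a cyclopentadiene ring. The two sides of this step are mirror images of one molecule, which a drawing without stereo marks does not show: the step is degenerate.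

What should this cost, judged from the structures alone? The forecaster reasoned that the empty p orbital of boron could accept electron density from the diene during the transfer. It expected this to stabilise a bridging structure with boron between C2 and C8. The barrier should then lie well below that of a hydrogen or alkyl migration. The two methyl groups were expected to raise it a little.

And the energy of the two sides? The forecaster reasoned that both isomers would place the aryl group at the same kind of internal diene position. It reasoned that boron would keep the same relative ring position too. It concluded that the two sides should lie level in energy.

How high is the climb, then? Barriers are counted from the reactant at its lowest located minimum; unless something else is named they are given in electronic energy, in the gas phase, at ωB97M-V/def2-TZVP//B3LYP-D3(BJ)/def2-SVP. The calculation finds a 4.0 kcal/mol barrier in electronic energy above the reactant at its lowest located minimum at ωB97M-V/def2-TZVP//B3LYP-D3(BJ)/def2-SVP in the gas phase. The blind forecast of 12.0 kcal/mol for the barrier in electronic energy above the reactant at its lowest located minimum at ωB97M-V/def2-TZVP//B3LYP-D3(BJ)/def2-SVP in the gas phase lies 8.0 kcal/mol over the calculated value.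

How far does the kind of energy move the figure? Zero-point energy brings a 3.8 kcal/mol barrier in electronic energy with zero-point energy above the reactant at its lowest located minimum at ωB97M-V/def2-TZVP//B3LYP-D3(BJ)/def2-SVP in the gas phase. The enthalpy of activation is the enthalpy of the saddle point minus that of the reactant, each with zero-point and thermal terms in it. For enthalpy the calculation shows a 3.3 kcal/mol barrier in enthalpy above the reactant at its lowest located minimum at ωB97M-V/def2-TZVP//B3LYP-D3(BJ)/def2-SVP in the gas phase. Free energy comes to a 4.9 kcal/mol barrier in free energy (harmonic, 1 atm) above the reactant at its lowest located minimum at ωB97M-V/def2-TZVP//B3LYP-D3(BJ)/def2-SVP in the gas phase. Low modes after Grimme bring a 4.5 kcal/mol barrier in free energy (low modes after Grimme, 1 atm) above the reactant at its lowest located minimum at ωB97M-V/def2-TZVP//B3LYP-D3(BJ)/def2-SVP in the gas phase. At the other standard state the harmonic treatment gives a 4.9 kcal/mol barrier in free energy (harmonic, 1 M) above the reactant at its lowest located minimum at ωB97M-V/def2-TZVP//B3LYP-D3(BJ)/def2-SVP in the gas phase. The Grimme treatment there gives a 4.5 kcal/mol barrier in free energy (low modes after Grimme, 1 M) above the reactant at its lowest located minimum at ωB97M-V/def2-TZVP//B3LYP-D3(BJ)/def2-SVP in the gas phase.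

What do other levels give on the same geometries? With the saddle point and the minima on both sides kept as optimised at B3LYP-D3(BJ)/def2-SVP, the barrier in electronic energy above the reactant at its lowest located minimum in the gas phase comes to 4.7 kcal/mol at B3LYP-D3(BJ)/def2-SVP, 4.9 kcal/mol at B3LYP-D3(BJ)/6-31G(d), 2.4 kcal/mol at M06-2X/6-31G(d), 4.5 kcal/mol at ωB97X-D/def2-TZVP and 4.0 kcal/mol at ωB97M-V/def2-TZVP. Against the geometry's own level, in electronic energy in the gas phase, the change from B3LYP-D3(BJ)/def2-SVP to B3LYP-D3(BJ)/6-31G(d)//B3LYP-D3(BJ)/def2-SVP moves the barrier, counted from the reactant at its lowest located minimum, by 0.2 kcal/mol, which counts as about the same. In electronic energy in the gas phase, the change from B3LYP-D3(BJ)/def2-SVP to ωB97X-D/def2-TZVP//B3LYP-D3(BJ)/def2-SVP moves the barrier, counted from the reactant at its lowest located minimum, by 0.2 kcal/mol, which counts as about the same. In electronic energy in the gas phase, the change from B3LYP-D3(BJ)/def2-SVP to M06-2X/6-31G(d)//B3LYP-D3(BJ)/def2-SVP lowers the barrier, counted from the reactant at its lowest located minimum, by 2.3 kcal/mol.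

What does a continuum solvent do to the barrier? Going from the gas phase to a conductor-like polarizable continuum model of acetonitrile at B3LYP-D3(BJ)/def2-SVP, in electronic energy, moves the barrier, counted from the reactant at its lowest located minimum, by 0.1 kcal/mol, which counts as about the same, and going from the gas phase to the SMD (solvation model based on density) continuum model of acetonitrile at B3LYP-D3(BJ)/def2-SVP, in electronic energy, moves the barrier, counted from the reactant at its lowest located minimum, by 0.1 kcal/mol, which counts as about the same. Going from the gas phase to a conductor-like polarizable continuum model of toluene at B3LYP-D3(BJ)/def2-SVP, in electronic energy, moves the barrier, counted from the reactant at its lowest located minimum, by 0.1 kcal/mol, which counts as about the same, and going from the gas phase to the SMD (solvation model based on density) continuum model of toluene at B3LYP-D3(BJ)/def2-SVP, in electronic energy, moves the barrier, counted from the reactant at its lowest located minimum, by 0.0 kcal/mol, which counts as about the same.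

Where does the step lead? The step shows a reaction energy of 0.0 kcal/mol in electronic energy between the minima at the two ends of the path at ωB97M-V/def2-TZVP//B3LYP-D3(BJ)/def2-SVP in the gas phase. The path also shows a reaction energy of 0.0 kcal/mol in electronic energy between the minima at the two ends of the path at B3LYP-D3(BJ)/def2-SVP in the gas phase. The two sides show a reaction energy of 0.0 kcal/mol in electronic energy between the separate, relaxed molecules of the two sides at ωB97M-V/def2-TZVP//B3LYP-D3(BJ)/def2-SVP in the gas phase. The blind forecast of 0.0 kcal/mol for the reaction energy in electronic energy between the separate, relaxed molecules of the two sides at ωB97M-V/def2-TZVP//B3LYP-D3(BJ)/def2-SVP in the gas phase is exactly the calculated value and counts as a hit.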